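The structures as drawn already fix most of the question. The 3-chlorophenyl member reacts as `CC/[N:5]=[C:1](\C)[O:3][C:9](=O)c1cccc(Cl)c1>>CC[N:5]([C:1](C)=[O:3])[C:9](=O)c1cccc(Cl)c1`, and the 2-chlorophenyl member is drawn with the same labels, from `CC/[N:5]=[C:1](\C)[O:3][C:9](=O)c1ccccc1Cl` to `CC[N:5]([C:1](C)=[O:3])[C:9](=O)c1ccccc1Cl`. In each reactant, C9 is a carbonyl carbon bonded to O3 and to a chlorophenyl ring. O3 sits on C1, which carries a methyl group and a double bond to N5, and N5 bears an ethyl group. N5-C9 forms and O3-C9 breaks. The acyl group passes from O3 to N5 within one molecule. C1-O3 rises to a double bond and C1-N5 drops to a single bond. The group on C9 is the one thing that varies. The chlorine sits on that ring, off the reacting atoms: meta to the bond to C9 in one member, ortho to it in the other.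

From the structures alone, one would expect anything that makes C9 more electrophilic to lower the barrier. The same should hold for anything that eases pulling the carbonyl out of conjugation with the ring. The forecaster reasoned that a chlorine at the meta position should act mainly through an inductive pull at some distance and leave that conjugation intact. A chlorine at the ortho position was expected to pull harder from close by. It argued that this chlorine would also twist the carbonyl partly out of the ring plane already in the reactant. It reasoned that the ortho member would then have less conjugation to lose on the way up. The forecaster concluded that the 2-chlorophenyl member should have the lower barrier and named a gap for it.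

Here the level is ωB97M-V/def2-TZVP//B3LYP-D3(BJ)/def2-SVP in the gas phase, energies are told in electronic energy and a barrier is measured from the reactant at its lowest located minimum, save where something else is named. On the order of the two members: the blind forecast that the 2-chlorophenyl member would have the lower barrier holds: the barrier in electronic energy above the reactant at its lowest located minimum at ωB97M-V/def2-TZVP//B3LYP-D3(BJ)/def2-SVP in the gas phase for the 2-chlorophenyl member, 17.9 kcal/mol, is lower than that for the 3-chlorophenyl member, 20.8 kcal/mol. The blind forecast of 1.5 kcal/mol for the gap by which the 2-chlorophenyl member would lie below the other, both barriers taken in electronic energy above the reactant at its lowest located minimum at ωB97M-V/def2-TZVP//B3LYP-D3(BJ)/def2-SVP in the gas phase, came out 1.4 kcal/mol too small, which counts as a hit. In the calculation, the barrier in electronic energy above the reactant at its lowest located minimum at ωB97M-V/def2-TZVP//B3LYP-D3(BJ)/def2-SVP in the gas phase of the 3-chlorophenyl member lies 2.9 kcal/mol above that of the 2-chlorophenyl member.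

What do the transition states look like at C9? Bond orders are Wiberg bond orders in the IAO basis and charges are IAO charges, at B3LYP-D3(BJ)/def2-SVP. The bonds to ask about are N5-C9 and O3-C9, the two that meet at the carbon carrying the ring. At C9, O3-C9 and N5-C9 are about equally far along at the transition state of the 3-chlorophenyl member. Along the path, the transition state is central in both members. Set side by side, the two members are about the same in the mean share of their change in bond order that the two forming and breaking bonds have made, the charge on N5, the charge on O3, the charge on C9 and the synchronicity, all at the transition state.

The step ends at the imide-type product drawn above, and there the reaction energy in electronic energy between the reactant and the product, each at its lowest located minimum at ωB97M-V/def2-TZVP//B3LYP-D3(BJ)/def2-SVP in the gas phase for the 2-chlorophenyl member, -17.8 kcal/mol, is lower than that for the 3-chlorophenyl member, -14.2 kcal/mol. A last comparison stays with the barriers, where the barrier in electronic energy above the reactant at its lowest located minimum at B3LYP-D3(BJ)/def2-SVP in the gas phase for the 3-chlorophenyl member, 20.1 kcal/mol, is higher than that for the 2-chlorophenyl member, 16.4 kcal/mol.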